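A: Take `C[C@@H:8]1[CH2:5][C:3]([N+](=O)[O-])=[N:9]1>>C/[CH:8]=[N:9]/[C:3]([N+](=O)[O-])=[CH2:5]`. C5-C8 breaks, C5-C3 rises to a double bond, N9-C8 rises to a double bond, and C3-N9 drops to a single bond.

B: So does any bond form between atoms that start apart?

A: None does. One bond breaks and three change order.

B: What does the reactant look like around those bonds?

A: In `C[C@@H:8]1[CH2:5][C:3]([N+](=O)[O-])=[N:9]1` the ring has four members: C3, C5, C8 and N9, in that order. The double bond lies between C3 and N9.

B: Where are the substituents?

A: The nitro group stands on C3 and the methyl group on C8, while C5 is a methylene carrying two hydrogens. N9 carries no hydrogen and is bonded to C3 and C8 alone.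

B: Where does the breaking bond stand relative to the double bond?

A: C5-C8 is the ring bond that shares no atom with the C3-N9 double bond.

B: And what is left once the ring is open?

A: An open chain, `[CH2:5]=[C:3](/[N:9]=[CH:8]/C)[N+](=O)[O-]`. C5 is a methylene end, doubly bonded to C3, which keeps the nitro group. N9 links C3 to C8, and C8 keeps the methyl group and one hydrogen.

B: Are those two double bonds joined through C3-N9?

A: Yes, the chain runs C5, C3, N9, C8, and C3-N9 is the single bond between the two double bonds.

B: Does C8 stay a stereocentre?

A: In the reactant it is one, bearing hydrogen, the methyl group, C5 and N9. In the product it is a doubly bonded carbon, with the methyl group and C3 drawn on opposite sides of the N9-C8 double bond.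

B: How high is the barrier to this ring opening?

A: Each number in a solvent rests on single points at the gas-phase geometries, in electronic energy at B3LYP-D3(BJ)/def2-SVP, and is set against the gas phase; the barrier is counted from the minimum at the reactant end of the path; up to 0.5 kcal/mol counts as about the same.

B: The calculation gives this ring opening a barrier of 30.4 kcal/mol in the gas phase.

A: Acetonitrile lowers the barrier by 0.7 kcal/mol in the conductor-like model and raises it by 0.3 kcal/mol in SMD: the second counts as about the same as in the gas phase.

B: Toluene lowers the barrier by 0.3 kcal/mol in the conductor-like model and raises it by 0.6 kcal/mol in SMD: the first counts as about the same as in the gas phase.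

A: Acetonitrile and toluene leave the barrier about where the other does, 0.4 kcal/mol apart, both in the conductor-like model.

B: By charge is meant the IAO charge.

A: The labelled atoms are the ring carbon C3 with the nitro group, the methylene carbon C5, the ring carbon C8 with the methyl group, and the ring nitrogen N9; at them C5-C8 breaks, C5-C3 rises to a double bond, N9-C8 rises to a double bond, and C3-N9 drops to a single bond.

B: At the transition state the labelled atoms bear 0.12 e more charge, signs aside, than at the reactant end of the path. Of every 100 steps computed alike whose labelled atoms bear over 0.10 e more charge, signs aside, at the transition state, acetonitrile in the conductor-like model lowers the barrier in 64, leaves it about the same in 21 and raises it in 15: this step is one of the 64 with the lower barrier; in SMD acetonitrile leaves this step's barrier about the same.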